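`CC(C)C[C:4]1=[C:9](C)[CH2:5][CH:11]=[CH:10][CH2:6]1>>CC(C)C[c:4]1[c:9](C)[cH:5][cH:11][cH:10][cH:6]1.[H][H]`

`C[C:9]1=[C:4](Oc2ccccc2)[CH2:6][CH:10]=[CH:11][CH2:5]1>>C[c:9]1[c:4](Oc2ccccc2)[cH:6][cH:10][cH:11][cH:5]1.[H][H]`

The two reactions drawn here belong to one class: read from left to right, each is a loss of dihydrogen from a cyclohexa-1,4-diene to an arene.

The ring is common to the isobutyl member and the phenoxy member: six carbons, two of them methylene carbons, the other four joined in two carbon-carbon double bonds. In both members, C4 and C9 share one double bond and C11 and C10 share the other. C5 is the methylene carbon bonded to C9 and C11, and C6 is the methylene carbon bonded to C4 and C10. C9 carries a methyl group in both. The drawn change is also the same: H6-C6 breaks, C5-H5 breaks and H6-H5 forms, so one hydrogen from each methylene carbon departs as dihydrogen. The one group that differs stands on C4: an isobutyl group, attached through its methylene carbon, in the isobutyl member, and a phenoxy group, attached through its oxygen atom, in the phenoxy member. C4 carries no hydrogen; it is the direct neighbour of C6, the carbon that bears H6, and C9 stands between it and C5, the carbon that bears H5. The products are dihydrogen and a benzene ring with the methyl group on C9 and the differing group on the neighbouring C4: an alkylbenzene from the isobutyl member, a diaryl ether from the phenoxy member.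

Every barrier below is computed at B3LYP-D3(BJ)/def2-SVP in the gas phase; two barriers that lie 1.0 kcal/mol or less apart count as too close to call; the zero of both barriers is the reactant at its lowest located minimum; the geometries come from B3LYP-D3(BJ)/def2-SVP for both kinds of energy, the harmonic frequencies from the same level; the free energies are for 298.15 K, each molecule taken as an ideal gas at 1 atm.

For the isobutyl member the barrier in electronic energy is 45.3 kcal/mol, for the phenoxy member it is 48.3 kcal/mol: the two lie 3.0 kcal/mol apart, and the isobutyl member has the lower barrier.

In free energy the barrier is 40.8 kcal/mol for the isobutyl member and 44.1 kcal/mol for the phenoxy member: the isobutyl member has the lower one, by 3.3 kcal/mol.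

The isobutyl member's barrier moves by -4.5 kcal/mol from electronic energy to free energy, the phenoxy member's by -4.2 kcal/mol; taken as the phenoxy member's barrier less the isobutyl member's, the gap is +3.0 kcal/mol in electronic energy and +3.3 kcal/mol in free energy, a move of 0.3 kcal/mol.

For the 107 pairs counted in this class, which 71 reactions make up, a gap moves by 0.2 kcal/mol in the median where a barrier moves by 4.0 kcal/mol (sizes alone), and by 0.7 kcal/mol or less in eight pairs of ten; counted over the 45 pairs whose gap is called in electronic energy: the same order in free energy in 43, the other order in none, too close to call in 2; this pair is among those counted.

Where a further pair of the class comes in, take the gap in electronic energy as the estimate of the gap in free energy, usually to within 0.7 kcal/mol; against a gap's 0.2 kcal/mol, a barrier's own median move is 4.0 kcal/mol: twice as much or more; these numbers leave aside how near the harmonic treatment comes to the truth.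

Here the gap moves by 0.3 kcal/mol and so lies within the 0.7 kcal/mol that eight of ten keep; and the order stands: the lower barrier is the isobutyl member's in electronic energy and in free energy.

How often such an estimate holds was counted on some computed cases of the class; for further cases it may hold less often.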